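I start from the drawing: `COC(=O)C[C:6]1=[C:1](C)[CH2:8][N:2]=[N:7][CH2:5]1>>COC(=O)C[C:6]([C:1](C)=[CH2:8])=[CH2:5].[N:2]#[N:7]`. C1 carries a methyl group. C6 carries a methylene that bears the ester group. C1 and C6 share the ring double bond. C8 is the ring methylene beside C1, and C5 is the ring methylene beside C6. C8 is bonded to N2, C5 is bonded to N7, and N2 and N7 are joined by a double bond. That closes a ring of six atoms.

Now I read the change from the two sides. Two bonds break: C8-N2 and C5-N7. C8-C1 rises to a double bond, C6-C5 rises to a double bond, N2-N7 rises to a triple bond, and C1-C6 drops to a single bond. N2 and N7 leave as dinitrogen.

As drawn, from left to right, this step is a retro-Diels-Alder loss of dinitrogen from a 3,6-dihydropyridazine to a diene.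

What would a forecaster make of this from the structures alone? The forecaster pictured a concerted six-electron transition state. It argued that the developing diene conjugation should only partly pay for stretching the carbon-nitrogen bonds. It reasoned that the alkyl groups on C1 and C6 should lower the barrier. It thought the remote ester group should have little effect. It reasoned that dinitrogen was an exceptionally stable fragment to lose. It concluded that the step should be exothermic with a conjugated diene as the product.

I need a number for the climb, so I fix the convention. Unless something else is named, an energy here is an electronic energy at ωB97M-V/def2-TZVP on geometries from B3LYP-D3(BJ)/def2-SVP in the gas phase, and a barrier is counted from the reactant at its lowest located minimum.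

The calculation gives a 15.3 kcal/mol barrier in electronic energy above the reactant at its lowest located minimum at ωB97M-V/def2-TZVP//B3LYP-D3(BJ)/def2-SVP in the gas phase. The blind forecast of 26.0 kcal/mol for the barrier in electronic energy above the reactant at its lowest located minimum at ωB97M-V/def2-TZVP//B3LYP-D3(BJ)/def2-SVP in the gas phase came out 10.7 kcal/mol too high.

That settles one zero. I take a second one now: the minimum where the path itself starts. From there I find a 14.8 kcal/mol barrier in electronic energy above the minimum at the reactant end of the path at ωB97M-V/def2-TZVP//B3LYP-D3(BJ)/def2-SVP in the gas phase.

Next I keep the geometries and change the method. The barrier in electronic energy above the reactant at its lowest located minimum in the gas phase, always with the saddle point and the minima on both sides as optimised at B3LYP-D3(BJ)/def2-SVP, comes to 12.1 kcal/mol at B3LYP-D3(BJ)/def2-SVP, 11.6 kcal/mol at B3LYP/6-31G(d), 11.1 kcal/mol at B3LYP-D3(BJ)/6-31G(d), 16.0 kcal/mol at ωB97X-D/def2-TZVP and 15.3 kcal/mol at ωB97M-V/def2-TZVP.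

I go through the shifts one at a time. Going from B3LYP-D3(BJ)/def2-SVP to B3LYP/6-31G(d)//B3LYP-D3(BJ)/def2-SVP, in electronic energy in the gas phase, moves the barrier, counted from the reactant at its lowest located minimum, by 0.6 kcal/mol, which counts as about the same. Going from B3LYP-D3(BJ)/def2-SVP to B3LYP-D3(BJ)/6-31G(d)//B3LYP-D3(BJ)/def2-SVP, in electronic energy in the gas phase, lowers the barrier, counted from the reactant at its lowest located minimum, by 1.1 kcal/mol. Going from B3LYP-D3(BJ)/def2-SVP to ωB97X-D/def2-TZVP//B3LYP-D3(BJ)/def2-SVP, in electronic energy in the gas phase, raises the barrier, counted from the reactant at its lowest located minimum, by 3.9 kcal/mol.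

The continuum models come last, one solvent at a time. Going from the gas phase to a conductor-like polarizable continuum model of toluene at B3LYP-D3(BJ)/def2-SVP, in electronic energy, raises the barrier, counted from the reactant at its lowest located minimum, by 1.4 kcal/mol, and going from the gas phase to the SMD (solvation model based on density) continuum model of toluene at B3LYP-D3(BJ)/def2-SVP, in electronic energy, raises the barrier, counted from the reactant at its lowest located minimum, by 1.9 kcal/mol. Going from the gas phase to a conductor-like polarizable continuum model of acetonitrile at B3LYP-D3(BJ)/def2-SVP, in electronic energy, raises the barrier, counted from the reactant at its lowest located minimum, by 2.4 kcal/mol, and going from the gas phase to the SMD (solvation model based on density) continuum model of acetonitrile at B3LYP-D3(BJ)/def2-SVP, in electronic energy, raises the barrier, counted from the reactant at its lowest located minimum, by 3.3 kcal/mol.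

Where does the step lead? The path ends with a reaction energy in electronic energy between the minima at the two ends of the path at ωB97M-V/def2-TZVP//B3LYP-D3(BJ)/def2-SVP in the gas phase that comes to -35.5 kcal/mol. Beside it stands a reaction energy in electronic energy between the minima at the two ends of the path at B3LYP-D3(BJ)/def2-SVP in the gas phase that comes to -30.2 kcal/mol. For the two sides of the equation I find a reaction energy in electronic energy between the separate, relaxed molecules of the two sides at ωB97M-V/def2-TZVP//B3LYP-D3(BJ)/def2-SVP in the gas phase that comes to -35.2 kcal/mol. The blind forecast of -46.0 kcal/mol for the reaction energy in electronic energy between the separate, relaxed molecules of the two sides at ωB97M-V/def2-TZVP//B3LYP-D3(BJ)/def2-SVP in the gas phase came out 10.8 kcal/mol too low.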